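Reaction as drawn: `[CH3:4][OH:9].C/[N:6]=[CH:3]/c1ccoc1>>[CH2:4]=[O:9].C[NH:6][CH2:3]c1ccoc1`. The step drawn here, read from left to right, is an uncatalysed transfer of two hydrogens from an alcohol to an imine. Start with what sits at the reacting atoms. In methanol, `[CH3:4][OH:9]`, C4 carries three hydrogens, H4 among them, and the hydroxyl oxygen O9, which carries H9. In the imine, `C/[N:6]=[CH:3]/c1ccoc1`, N6 carries a methyl group, and C3 carries one hydrogen and a furan ring. That ring has five members, one of them oxygen, and it is attached to C3 through a ring carbon with no bond to the ring oxygen. H4 passes from C4 to C3: the H4-C4 bond breaks and the H4-C3 bond forms. H9 passes from O9 to N6: the O9-H9 bond breaks and the H9-N6 bond forms. C4-O9 rises to a double bond. The methanol side ends as formaldehyde, `[CH2:4]=[O:9]`. C3-N6 drops to a single bond. The imine side ends as the amine `C[NH:6][CH2:3]c1ccoc1`, where N6 carries the former H9, the methyl group and C3, and C3 carries two hydrogens and the furan ring. The level is B3LYP-D3(BJ)/def2-SVP throughout, and the kind of energy is electronic; the structures are the gas-phase ones throughout, and a solvent model is laid on them in single-point calculations; the zero of every barrier is the separated molecules. This step has a barrier of 21.6 kcal/mol in the gas phase and one of 22.2 kcal/mol in a conductor-like polarizable continuum model of toluene: the change of medium shifts the barrier by +0.6 kcal/mol. With 167 steps of this class counted, eight of ten shifts lie from +0.4 kcal/mol to +1.1 kcal/mol, around a median of +0.8 kcal/mol; this step, itself counted, lies within that span. With a further step of the class in view, its barrier in the gas phase plus 0.8 kcal/mol stands for the one in the conductor-like model of toluene, the margin being 0.4 kcal/mol, the farthest that the span runs from its median; the margin tells how well the one medium's barrier can stand in for the other's, nothing on the continuum model's accuracy. This step's barrier by the rule is 21.6 kcal/mol plus 0.8 kcal/mol, which is 22.4 kcal/mol, and the calculation in the conductor-like model of toluene has 22.2 kcal/mol, and that leaves 0.2 kcal/mol, inside the margin; with nothing added the gap would be 0.6 kcal/mol. This step's gas-phase barrier is better taken from ωB97M-V/def2-TZVP, which on the same geometries gives 31.7 kcal/mol.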